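Start with what is drawn. The open chain `C/[CH:3]=[N:5]\[C:6](O)=[N:4]\N` has a methyl group and a hydrogen on C3, a hydroxyl group on C6, and an amino group on N4. N5 sits between C3 and C6 and carries no substituent. The product `C[CH:3]1[N:4](N)[C:6](O)=[N:5]1` is a four-membered ring made of C3, N4, C6 and N5, with the same three groups still in place.

The bookkeeping is quickly done. C3-N4 forms, and this is the one new bond. C3-N5 drops to a single bond. C6-N5 rises to a double bond. C6-N4 drops to a single bond. The reacting atoms form a ring of four atoms at the transition state.

What would one make of this with only the drawings in hand? The forecaster reasoned that a small ring with a double bond inside it should be costly to build. It reasoned that the chain would have to twist out of conjugation, and that this would cost the open form its delocalisation. The forecaster thought that the amino group on N4 would make that nitrogen a somewhat better nucleophile, and that the hydroxyl group on C6 would give back part of the cost. The barrier was therefore expected to be high. The forecaster argued that the new bond would form only as the ring was nearly complete, so the transition state should come late. It reasoned that twisting and bond formation would go hand in hand, so the path should run in one stage.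

Now to the calculation, with two conventions set down beforehand. For the energies, the level is B3LYP-D3(BJ)/def2-SVP in the gas phase and the energies are given in electronic energy, unless something else is named; a barrier is counted from the minimum at the reactant end of the path. For the bonds, bond orders are Wiberg bond orders in the IAO basis.

The thing to watch along the path is the gap between C3 and N4. Near the reactant end, 4% into the stretch of the path in which the bonds change, the electronic energy at B3LYP-D3(BJ)/def2-SVP in the gas phase stands at 25.4 kcal/mol above the minimum at the reactant end of the path; C3-N4 is 2.37 Å long (bond order 0.14).

Next comes the top of the path. Here the calculation finds a barrier of 36.2 kcal/mol in electronic energy above the minimum at the reactant end of the path at B3LYP-D3(BJ)/def2-SVP in the gas phase. A single-point energy on the same geometry gives a barrier of 34.5 kcal/mol in electronic energy above the minimum at the reactant end of the path at ωB97M-V/def2-TZVP//B3LYP-D3(BJ)/def2-SVP in the gas phase. On the height of the climb, the blind forecast of 39.0 kcal/mol for the barrier in electronic energy above the minimum at the reactant end of the path at B3LYP-D3(BJ)/def2-SVP in the gas phase lies 2.8 kcal/mol over the calculated value.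

Where along the bond changes does this top lie? The transition state comes at 44% of the stretch of the path in which the bonds change. As for its position, the blind forecast that the transition state would be late does not hold: judged by how far the bond changes have come, the transition state is central.

Beyond the top, look at the same pair of atoms once more on the way to the ring: 76% into the stretch of the path in which the bonds change, the electronic energy at B3LYP-D3(BJ)/def2-SVP in the gas phase stands at 28.7 kcal/mol above the minimum at the reactant end of the path; C3-N4 is 1.77 Å long (bond order 0.72).

What remains is how the four bond changes are spread over the path. The blind forecast that the path would run in one stage holds: along the path the bonds change in one stage.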